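`[N-:4]=[N+:6]=[O:1].C1CC1[CH:9]=[CH2:3]>>C1CC1[C@@H:9]1[N:4]=[N:6][O:1][CH2:3]1`

`[N-:4]=[N+:6]=[O:1].C1CC([CH:9]=[CH2:3])C1>>C1CC([C@@H:9]2[N:4]=[N:6][O:1][CH2:3]2)C1`

Each of the two reactions drawn here, read from left to right, is a 1,3-dipolar cycloaddition of nitrous oxide to an alkene.

The cyclopropyl member and the cyclobutyl member share the same dipole, nitrous oxide, an unbranched chain of three atoms, N4, N6 and O1, drawn with a negative formal charge on N4 and a positive one on N6. They also share the same alkene unit: a methylene end, C3, double-bonded to C9, which carries one hydrogen and a carbon ring. In each reaction two bonds form, O1-C3 and N4-C9. No bond is drawn as breaking; C3-C9 drops to a single bond, and so does O1-N6. The one group that is changed stands on C9, an atom that gains a bond: the cyclopropyl member has a three-membered carbon ring there, the cyclobutyl member a four-membered carbon ring. Each product is a five-membered ring running C3, O1, N6, N4, C9, with a double bond between the two nitrogens and the carbon ring still on C9.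

A barrier means, for both members, the height above the separated molecules; the barriers are given in electronic energy, all of them at B3LYP-D3(BJ)/def2-SVP; both media use one set of geometries, optimised in the gas phase; at 1.0 kcal/mol or less a gap counts as too close to call.

The cyclopropyl member comes to a barrier of 24.8 kcal/mol in the gas phase, the cyclobutyl member to one of 23.3 kcal/mol: the two lie 1.5 kcal/mol apart, and the cyclobutyl member has the lower barrier.

For the cyclopropyl member the barrier in a conductor-like polarizable continuum model of acetonitrile is 24.9 kcal/mol, for the cyclobutyl member it is 23.4 kcal/mol; the cyclobutyl member's is the lower by 1.5 kcal/mol.

With the change of medium the cyclopropyl member's barrier moves by +0.1 kcal/mol and the cyclobutyl member's by +0.1 kcal/mol; the gap, the cyclobutyl member's barrier less the cyclopropyl member's, stays at -1.5 kcal/mol: unchanged to the tenth.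

For the 107 pairs counted in this class, which 124 reactions make up, the sizes of the moves have these medians: 0.4 kcal/mol for a barrier, 0.5 kcal/mol for a gap; for eight of ten gaps the move is 1.0 kcal/mol or less; among the 56 pairs with a called gap in the gas phase the order is the same in the conductor-like model of acetonitrile for 54, the other way round for none and too close to call for 2; this pair is among those counted.

Should a further pair of this class come up, what the gap is in the gas phase serves as the estimate in the conductor-like model of acetonitrile, and eight of ten stay within 1.0 kcal/mol of that; a single barrier moves no further here than a gap: 0.4 kcal/mol in the median against 0.5 kcal/mol; how true the continuum model is lies outside these numbers.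

The gap of this pair moves by 0.0 kcal/mol, which lies within the 1.0 kcal/mol that covers eight cases of ten; and the order stands: the lower barrier is the cyclobutyl member's in the gas phase and in the conductor-like model of acetonitrile.

How often such an estimate holds was counted on some computed cases of the class; for further cases it may hold less often.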